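The bonds that have to be broken in `c1cc([C:3]2=[CH:6][C@@H:7]3O[C@H:2]2[CH:9]=[CH:5]3)co1>>[CH:5]#[CH:9].c1cc(-[c:3]2[cH:2]o[cH:7][cH:6]2)co1` are C2-C9 and C7-C5, and the bonds that change their order are C2-C3, C6-C7, C3-C6 and C5-C9. The step drawn here, read from left to right, is a retro-Diels-Alder loss of an alkyne from a 7-oxanorbornadiene to a furan.

The reactant is a bicyclic ether. C2 and C7 are its bridgehead carbons, each bearing one hydrogen, and a single oxygen atom bridges them. Two carbon bridges link them as well. One runs from C2 through C3 and C6 to C7, with a double bond between C3 and C6. The other runs from C2 through C9 and C5 to C7, with a double bond between C9 and C5. These six carbons make up a six-membered ring, and the oxygen bridge spans it, so that two five-membered rings share the oxygen and both bridgeheads.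

The one substituent stands on C3: a furan ring, attached through a ring carbon that is not bonded to the ring oxygen. C3 therefore bears no hydrogen, while C6, C9 and C5 bear one each. The bridge of C9 and C5 carries no substituent.

C2-C9 and C7-C5 are the two bonds that tie this unsubstituted bridge to the bridgeheads. When both are broken, C9 and C5 leave as acetylene, and C5-C9 becomes a triple bond. In the remaining ring, C2-C3 and C6-C7 rise to double bonds, and C3-C6 drops to a single bond. The oxygen stays bonded to C2 and C7. What is new is a furan ring made of the oxygen, C2, C3, C6 and C7, joined through C3 to the furan ring of the reactant.

Both barriers are electronic energies in the gas phase, counted from the reactant at its lowest located minimum, on geometries from B3LYP-D3(BJ)/def2-SVP. From M06-2X/def2-TZVP to ωB97M-V/def2-TZVP this step's barrier goes from 39.6 kcal/mol to 42.9 kcal/mol: by +3.3 kcal/mol. The 153 steps of its class computed alike show +3.8 kcal/mol in the median for that change, eight of ten between +3.4 kcal/mol and +4.3 kcal/mol: this step lies under the lower end of that span. Add the class's median to a barrier at M06-2X/def2-TZVP: in eight of ten or more of these steps the sum lay within 0.5 kcal/mol of the barrier at ωB97M-V/def2-TZVP; on a next step of the class allow for as much. For this step the sum is 43.4 kcal/mol and the barrier at ωB97M-V/def2-TZVP 42.9 kcal/mol: 0.5 kcal/mol apart, within the allowance.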